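The question asks which bonds change in the step `COCc1ccc([C:6]#[N+:9][S-:7])cc1.Cl[C:1]#[CH:4]>>COCc1ccc(-[c:6]2[n:9][s:7][c:1](Cl)[cH:4]2)cc1` and how high its barrier is.

Two bonds have to be made, C6-C4 and S7-C1. No bond is lost altogether, but two change their order as drawn: C6-N9 drops to a double bond and C4-C1 drops to a double bond.

Now the partners. In `COCc1ccc([C:6]#[N+:9][S-:7])cc1`, a nitrile sulfide, C6 carries the aryl ring and is joined by a triple bond to N9, which bears the positive formal charge. N9 is bonded in turn to S7, which bears the negative formal charge. The chain of C6, N9 and S7 is therefore a three-atom unit with C6 and S7 as its two ends. The six-membered aryl ring carries a methoxymethyl group opposite the point where C6 is attached, and that group is drawn unchanged on both sides of the reaction.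

In `[CH:4]#[C:1]Cl` the two carbons of the triple bond differ: C1 bears the chlorine and C4 bears the hydrogen. Each end of the three-atom unit is joined to one of these carbons, C6 to C4 and S7 to C1. This pairing places the chlorine-bearing carbon next to sulfur and the hydrogen-bearing carbon next to the carbon with the aryl ring.

Counting around the product `COCc1ccc(-[c:6]2[cH:4][c:1](Cl)[s:7][n:9]2)cc1` gives C6, N9, S7, C1, C4 and back to C6, so a five-membered ring closes. In a Kekulé drawing of that ring the double bonds lie at C6-N9 and C4-C1, and the formal charges on N9 and S7 are gone. All four bond changes belong to one reaction step, from the two partners to the ring. What remains is the height of its barrier.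

Energies are electronic, at B3LYP-D3(BJ)/def2-SVP; the barrier is counted from the complex of the two partners; each number in a solvent rests on single points at the gas-phase geometries and is set against the gas phase; 0.5 kcal/mol or less counts as about the same. For this step the calculation finds a barrier of 13.9 kcal/mol in the gas phase. The conductor-like model raises the barrier by 1.7 kcal/mol in acetonitrile and raises it by 0.9 kcal/mol in toluene. In the product the chlorine still stands on C1. SMD raises the barrier by 1.5 kcal/mol in acetonitrile and raises it by 0.7 kcal/mol in toluene. The conductor-like model and SMD lie within 0.5 kcal/mol of each other in the barrier, for each solvent. Charges are IAO charges. The labelled atoms are C6, N9 and S7 of the nitrile sulfide and C1 and C4 of the alkyne; at them C6-C4 and S7-C1 form, and C6-N9 and C4-C1 drop to double bonds. Signs aside, the labelled atoms bear about as much charge at the transition state as at the reactant end of the path. Of every 100 steps computed alike whose labelled atoms bear about as much charge, signs aside, at the transition state, acetonitrile in the conductor-like model lowers the barrier in 46, leaves it about the same in 36 and raises it in 18: this step is one of the 18 with the higher barrier; in SMD acetonitrile raises this step's barrier.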